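What exactly is "the barrier" of this step, and how high is it?

Begin with the drawing: `O=c1o[cH:3][cH:1][cH:8][c:9]1Cl.c1coc([C:5]#[CH:2])c1>>O=C1O[C@@H:3]2[CH:1]=[CH:8][C@@:9]1(Cl)[C:5](c1ccco1)=[CH:2]2`. In the pyrone ring, C3 carries the ring oxygen, while C9 carries the chlorine and stands next to the carbonyl carbon. On the alkyne, C5 carries the furan ring and C2 carries a hydrogen. Two bonds form, C9-C5 and C3-C2. C8-C1 rises to a double bond, C9-C8 and C1-C3 each drop to a single bond, and C5-C2 drops from a triple to a double bond.

As drawn, from left to right, this step is a Diels-Alder reaction of a 2-pyrone with an alkyne.

Before any calculation, a forecaster looked at these structures. The forecaster reasoned that the pyrone would have to surrender its delocalisation on the way to the saddle point. It expected the barrier to sit above that of an open-chain diene meeting an alkyne. The chlorine on C9 was thought to raise the barrier mildly, and the furan ring on C5 should help a little by polarising the alkyne. An alkyne should also be a poorer partner than an activated alkene. For the overall energy, the forecaster reasoned that trading pi bonds for new sigma bonds would pay well, and that the lost delocalisation and the bicyclic bridge would take back a share.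

Now to your question. Barriers are counted from the separated molecules; unless something else is named they are given in electronic energy, in the gas phase, at ωB97M-V/def2-TZVP//B3LYP-D3(BJ)/def2-SVP. For this step the calculation finds a 21.4 kcal/mol barrier in electronic energy above the separated molecules at ωB97M-V/def2-TZVP//B3LYP-D3(BJ)/def2-SVP in the gas phase. On the height of the saddle point, the blind forecast of 27.0 kcal/mol for the barrier in electronic energy above the separated molecules at ωB97M-V/def2-TZVP//B3LYP-D3(BJ)/def2-SVP in the gas phase was 5.6 kcal/mol too high.

That number belongs to one choice of method, and the same saddle point carries others. Side by side, the barrier in electronic energy above the separated molecules in the gas phase, always with the saddle point and the minima on both sides as optimised at B3LYP-D3(BJ)/def2-SVP, comes to 13.5 kcal/mol at B3LYP-D3(BJ)/def2-SVP, 17.8 kcal/mol at M06-2X/6-31G(d), 20.8 kcal/mol at ωB97X-D/6-311+G(d,p) and 21.4 kcal/mol at ωB97M-V/def2-TZVP. Set against the level of the geometry itself, in electronic energy in the gas phase, the change from B3LYP-D3(BJ)/def2-SVP to M06-2X/6-31G(d)//B3LYP-D3(BJ)/def2-SVP raises the barrier, counted from the separated molecules, by 4.3 kcal/mol. Likewise, in electronic energy in the gas phase, the change from B3LYP-D3(BJ)/def2-SVP to ωB97X-D/6-311+G(d,p)//B3LYP-D3(BJ)/def2-SVP raises the barrier, counted from the separated molecules, by 7.3 kcal/mol.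

The medium comes last. For acetonitrile, going from the gas phase to a conductor-like polarizable continuum model of acetonitrile at B3LYP-D3(BJ)/def2-SVP, in electronic energy, moves the barrier, counted from the separated molecules, by 1.0 kcal/mol, which counts as about the same; likewise, going from the gas phase to the SMD (solvation model based on density) continuum model of acetonitrile at B3LYP-D3(BJ)/def2-SVP, in electronic energy, moves the barrier, counted from the separated molecules, by 0.4 kcal/mol, which counts as about the same. For toluene, going from the gas phase to a conductor-like polarizable continuum model of toluene at B3LYP-D3(BJ)/def2-SVP, in electronic energy, moves the barrier, counted from the separated molecules, by 0.5 kcal/mol, which counts as about the same; likewise, going from the gas phase to the SMD (solvation model based on density) continuum model of toluene at B3LYP-D3(BJ)/def2-SVP, in electronic energy, moves the barrier, counted from the separated molecules, by 0.4 kcal/mol, which counts as about the same.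

Now, where does the step lead? The path ends in a reaction energy of -31.0 kcal/mol in electronic energy between the minima at the two ends of the path at ωB97M-V/def2-TZVP//B3LYP-D3(BJ)/def2-SVP in the gas phase. The geometry's own method has a reaction energy of -26.0 kcal/mol in electronic energy between the minima at the two ends of the path at B3LYP-D3(BJ)/def2-SVP in the gas phase. The calculation also holds a reaction energy of -38.1 kcal/mol in electronic energy between the separate, relaxed molecules of the two sides at ωB97M-V/def2-TZVP//B3LYP-D3(BJ)/def2-SVP in the gas phase. The blind forecast of -28.0 kcal/mol for the reaction energy in electronic energy between the separate, relaxed molecules of the two sides at ωB97M-V/def2-TZVP//B3LYP-D3(BJ)/def2-SVP in the gas phase was 10.1 kcal/mol too high.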